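`C[CH:11]1C[N:10]=[CH:8][O:6]1>>C[CH:11]1C[N:10]1[CH:8]=[O:6]` and `O[C@@]12C[O:3][C@@H:7]1[CH2:4]2>>O[C@@]1([CH3:4])C[O+:3]=[C-:7]1`. What separates the barrier of the ring contraction that hands a carbon from oxygen to nitrogen from the barrier of the ring opening that hands a hydrogen from carbon to carbon, counted in electronic energy, and does that gap move on the way to the free energy?

I start with the first reaction. The reactant is `C[CH:11]1C[N:10]=[CH:8][O:6]1`. I see one ring, and it has five members. I walk round it. C11 comes up, then a methylene carbon, then N10, then C8, then O6, and O6 is bonded to C11 again. C11 bears a methyl group and one hydrogen. N10 and C8 share a double bond. C8 bears one hydrogen and is bonded to both N10 and O6. I find no formal charge anywhere.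

The product is `C[CH:11]1C[N:10]1[CH:8]=[O:6]`. The ring here has three members. They are C11, the same methylene carbon and N10. C8 now stands outside the ring, on N10. O6 is doubly bonded to C8 and bonded to nothing else. I call that a formyl group on the ring nitrogen. The methyl group is still on C11.

I commit to the bond list. C11-N10 forms. C11-O6 breaks. C8-O6 rises to a double bond. C8-N10 drops to a single bond. One bond forms and one breaks. C11 lets go of oxygen and takes nitrogen. At the saddle point the reacting atoms C11, N10, C8 and O6 form a ring of four atoms. None of the four is a hydrogen. I count the bonds to hydrogen in the reactant: three on the methyl group, one on C11, two on the methylene carbon, one on C8. My count is seven. I check the product and find all seven again, each on the same carbon.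

Now the second reaction. The reactant is `O[C@@]12C[O:3][C@@H:7]1[CH2:4]2`. Two rings share one bond. One ring has four members, the other has three. The hub is a carbon that bears a hydroxyl group and no hydrogen. The ring with oxygen runs from the hub over a methylene carbon to O3, on to C7, and back to the hub. The all-carbon ring is the hub, C7 and C4. C7 bears H7. C4 is a methylene group. I count the bonds to hydrogen: one on the hydroxyl oxygen, two on the methylene carbon next to O3, H7 on C7, two on C4. My count is six.

The product is `O[C@@]1([CH3:4])C[O+:3]=[C-:7]1`. One ring is left, the one with oxygen, and it keeps its four members. C4 is now a methyl group on the hub, and H7 is one of its three hydrogens. C7 now bears no hydrogen. The drawing gives C7 a formal negative charge and O3 a formal positive charge, with a double bond between them. The hydroxyl group is untouched.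

I commit to this bond list too. C4-H7 forms. C7-H7 breaks. C4-C7 breaks. C7-O3 rises to a double bond. One bond forms and two break. At the saddle point three of the four named atoms, C4, C7 and H7, form a ring; the changing bond to O3 lies outside it.

Now alike and unlike, off the drawings alone. Each reaction has a three-membered ring on one side of its arrow. The first reaction builds that ring, the second reaction opens it. Each product shows a double bond to oxygen that the reactant did not have. Each product carries a methyl group; in the first reaction it is there from the start, in the second reaction it is made. Nitrogen appears in the first reaction alone. A hydroxyl group appears in the second reaction alone. Formal charges appear in the second reaction's product alone. The first reactant has one ring, the second reactant has two. The drawings differ in many places, and I keep all of them in view.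

Reading the two bond lists side by side, one or more of the bonds that form or break in the second reaction end at a hydrogen atom, in the first reaction none does; both start from one molecule and end as one. Both lists are fixed, and every labelled atom has been placed. Each barrier is counted from the minimum at the reactant end of the path; all stand at ωB97M-V/def2-TZVP on geometries from B3LYP-D3(BJ)/def2-SVP in the gas phase. A frequency calculation at B3LYP-D3(BJ)/def2-SVP gives the zero-point and thermal terms; the temperature is 298.15 K. For the first reaction, in kcal/mol: 58.6 in electronic energy, 55.6 with zero-point energy, 55.9 as an enthalpy, 55.4 as a free energy (harmonic, 1 atm), 55.2 as a free energy (low modes after Grimme, 1 M). The barrier of the second reaction, kind by kind, in kcal/mol: 53.6 (electronic energy), 50.0 (with zero-point energy), 50.1 (enthalpy), 50.0 (free energy, harmonic, 1 atm), 50.0 (free energy, low modes after Grimme, 1 M). Moving the standard state from 1 atm to 1 M leaves both free-energy barriers as they are: in each reaction one species goes in and one saddle point comes out. Apart from the standard state, the last step moves the first reaction's barrier by -0.2 and the second's by 0.0 kcal/mol: the low modes' treatment after Grimme.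

In my ring contraction C11 goes from O6 to N10 through a ring of four atoms: among the 2,894 reactions from one molecule with no hydrogen among the atoms whose bonds form or break, whose changing bonds close a ring of four, the zero-point step has a median of -1.9 and its first and last tenth at -3.3 and -0.8 kcal/mol: the first reaction's, -3.0 kcal/mol, lies between these two tenths. H7 goes from C7 to C4, from one carbon to its neighbour: among the 830 reactions from one molecule, where a hydrogen goes from carbon to carbon, the zero-point step has a median of -3.7 and its first and last tenth at -5.2 and -2.7 kcal/mol: the second reaction's, -3.6 kcal/mol, lies between these two tenths. Now the ring contraction beside the hydrogen shift: zero-point energy shifts the second reaction's barrier by -3.6 and the first reaction's by -3.0 kcal/mol; 0.6 kcal/mol lies between the two steps, and the lower one is the second reaction's. Counting bonds to hydrogen off the drawings gave me seven in the five-membered ring compound and six in the bicycle; above 2,500 cm-1 the first reaction has seven modes in the reactant and seven at the saddle point, the second six and five; in both the first count equals the number of bonds to hydrogen atoms; in the second reaction one bond to hydrogen breaks, C7-H7, and one such mode is missing at the saddle point; in the first reaction none breaks and none is missing. C7-H7 breaks in the hydrogen shift, and the modes above 2,500 cm-1 move the first reaction's barrier by -0.1 and the second's by -4.4 kcal/mol: the second reaction's part is the lower by 4.3 kcal/mol; all other modes together move the first's by -2.9 and the second's by +0.8 kcal/mol. One of my two reactions moves a hydrogen, the other moves a carbon from oxygen to nitrogen; in this pair, as in 79 of 100 of its kind, the lower zero-point step is that of the reaction with a hydrogen among the atoms whose bonds form or break. In the second reaction the bond to hydrogen that is being broken has lost its stiff stretch at the saddle point: that motion has become the way over the barrier; half a quantum of a stretch near 3,000 cm-1, some 4 kcal/mol, is no longer there to be paid. Back to the question I opened with, ring contraction beside hydrogen shift: the first reaction's barrier less the second's is +5.0 kcal/mol in electronic energy and +5.2 kcal/mol in free energy (low modes after Grimme, 1 M): the gap moves by no more than 1.0 kcal/mol.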